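When people quote "the barrier" for this step, which number do they mean, and how many are there?

Look first at the drawing: `COc1ccc([C:8]([CH2:5][O:9][CH:6]=[CH2:7])=[CH2:1])cc1>>COc1ccc([C:8](=[CH2:5])[CH2:1][CH2:7][CH:6]=[O:9])cc1`. C8 carries a benzene ring with a methoxy group para to the point of attachment, and C8 is double-bonded to the methylene C1. Its other neighbour, the methylene C5, is bound to O9, and O9 bears the vinyl group made of C6 and C7. Neither C1 nor C7 carries a substituent. The step drawn here, read from left to right, is a Claisen-type [3,3]-sigmatropic rearrangement of an allyl vinyl or allyl aryl ether, sulfide or amine. The new bond C7-C1 forms and O9-C5 breaks; C6-O9 and C5-C8 each rise to a double bond, while C7-C6 and C8-C1 each drop to a single bond. At the transition state the reacting atoms form a ring of six atoms, in a chair.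

The forecaster reasoned that the aryl ring on C8 would stay conjugated throughout the shift. It reasoned that the para-methoxy group should stabilize any partial positive charge at C8. The forecaster expected a barrier a little below that of the unsubstituted ether. For the product, the forecaster thought that the strong carbonyl pi bond would make the step clearly exothermic. It expected the styrene-type conjugation to be kept.

Now for the numbers. For what follows, unless the sentence names something else, read every energy as electronic energy at ωB97M-V/def2-TZVP on geometries from B3LYP-D3(BJ)/def2-SVP in the gas phase and every barrier as measured from the reactant at its lowest located minimum. The calculation finds a 31.0 kcal/mol barrier in electronic energy above the reactant at its lowest located minimum at ωB97M-V/def2-TZVP//B3LYP-D3(BJ)/def2-SVP in the gas phase. The blind forecast of 25.0 kcal/mol for the barrier in electronic energy above the reactant at its lowest located minimum at ωB97M-V/def2-TZVP//B3LYP-D3(BJ)/def2-SVP in the gas phase turned out 6.0 kcal/mol too low.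

That is the bare electronic climb, and each further kind of energy has its own figure. Zero-point energy enters with a 29.5 kcal/mol barrier in electronic energy with zero-point energy above the reactant at its lowest located minimum at ωB97M-V/def2-TZVP//B3LYP-D3(BJ)/def2-SVP in the gas phase. The enthalpy of activation is the difference in enthalpy between the saddle point and the reactant, which is the electronic climb with zero-point and thermal energy included. For this step that quantity appears as a 29.1 kcal/mol barrier in enthalpy above the reactant at its lowest located minimum at ωB97M-V/def2-TZVP//B3LYP-D3(BJ)/def2-SVP in the gas phase. Turning to free energy, the harmonic treatment yields a 30.6 kcal/mol barrier in free energy (harmonic, 1 atm) above the reactant at its lowest located minimum at ωB97M-V/def2-TZVP//B3LYP-D3(BJ)/def2-SVP in the gas phase. Going from electronic energy to free energy (harmonic, 1 atm) at B3LYP-D3(BJ)/def2-SVP in the gas phase moves the barrier, counted from the reactant at its lowest located minimum, by 0.4 kcal/mol: the two values count as about the same. Treating the low modes after Grimme yields a 30.2 kcal/mol barrier in free energy (low modes after Grimme, 1 atm) above the reactant at its lowest located minimum at ωB97M-V/def2-TZVP//B3LYP-D3(BJ)/def2-SVP in the gas phase. The other standard state comes next, and the harmonic treatment there has a 30.6 kcal/mol barrier in free energy (harmonic, 1 M) above the reactant at its lowest located minimum at ωB97M-V/def2-TZVP//B3LYP-D3(BJ)/def2-SVP in the gas phase. With the low modes after Grimme, that standard state has a 30.2 kcal/mol barrier in free energy (low modes after Grimme, 1 M) above the reactant at its lowest located minimum at ωB97M-V/def2-TZVP//B3LYP-D3(BJ)/def2-SVP in the gas phase.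

There is also the question of where the count begins. So far every barrier has started from the reactant at its lowest located minimum. The minimum at the reactant end of the path is a starting point of its own, and from there the calculation has a 29.7 kcal/mol barrier in electronic energy above the minimum at the reactant end of the path at ωB97M-V/def2-TZVP//B3LYP-D3(BJ)/def2-SVP in the gas phase.

Last, where does the step lead? The path ends at a reaction energy that comes to -18.8 kcal/mol in electronic energy between the minima at the two ends of the path at ωB97M-V/def2-TZVP//B3LYP-D3(BJ)/def2-SVP in the gas phase. It also shows a reaction energy that comes to -17.3 kcal/mol in electronic energy between the minima at the two ends of the path at B3LYP-D3(BJ)/def2-SVP in the gas phase. The step has a reaction energy that comes to -17.4 kcal/mol in electronic energy between the reactant and the product, each at its lowest located minimum at ωB97M-V/def2-TZVP//B3LYP-D3(BJ)/def2-SVP in the gas phase. The blind forecast of -18.0 kcal/mol for the reaction energy in electronic energy between the reactant and the product, each at its lowest located minimum at ωB97M-V/def2-TZVP//B3LYP-D3(BJ)/def2-SVP in the gas phase turned out 0.6 kcal/mol too low, which counts as a hit.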